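In `C1CC1[N+:4](=[CH2:1])[O-:5].C[N:3]=[CH2:7]>>C[N:3]1[CH2:1][N:4](C2CC2)[O:5][CH2:7]1` the bonds to make are C1-N3 and O5-C7. The step drawn here, read from left to right, is a 1,3-dipolar cycloaddition of a nitrone to an imine. On the left stands the nitrone. Its nitrogen N4 carries a formal positive charge and three groups: a cyclopropyl ring on a single bond, the methylene carbon C1 on a double bond, and the oxygen O5, which is singly bonded and carries a formal negative charge. C1 bears two hydrogens. The cyclopropyl ring takes no drawn part in the change: none of its three carbons has a label, and its bonds are drawn unchanged on both sides of the arrow. The partner is the imine, a small molecule of three heavy atoms: N3 bears a methyl group and is double-bonded to the methylene carbon C7, which also bears two hydrogens.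

The new C1-N3 bond joins the methylene carbon of the nitrone to the nitrogen of the imine. The new O5-C7 bond joins the oxygen of the nitrone to the methylene carbon of the imine. C1-N4 drops to a single bond, and N3-C7 drops to a single bond. N4-O5 is drawn as a single bond on both sides of the arrow. Nothing is drawn as broken outright. At the saddle point the reacting atoms form a ring of five atoms, and the shape there is endo. The product is a neutral ring of five atoms as drawn, running N3, C1, N4, O5, C7, with the methyl group on N3 and the cyclopropyl ring on N4.

Geometries from B3LYP-D3(BJ)/def2-SVP; on them electronic energies in the gas phase, barriers from the separated molecules. The barrier of this step: 6.7 kcal/mol at B3LYP-D3(BJ)/def2-SVP; 10.9 kcal/mol at ωB97M-V/def2-TZVP; the move, +4.2 kcal/mol. Over 56 steps of the class, computed alike, that change has a median of +3.3 kcal/mol; its middle eight tenths run from +2.1 kcal/mol to +4.5 kcal/mol: this step lies inside that span. The barrier at B3LYP-D3(BJ)/def2-SVP with the class's median added came within 1.2 kcal/mol of the barrier at ωB97M-V/def2-TZVP in eight of ten or more of these steps: allow for as much on a next step of the class. For this step the sum is 10.0 kcal/mol and the barrier at ωB97M-V/def2-TZVP 10.9 kcal/mol: 0.9 kcal/mol apart, within the allowance; taken as it is, the barrier at B3LYP-D3(BJ)/def2-SVP misses that at ωB97M-V/def2-TZVP by 4.2 kcal/mol; this step is one of the 56 steps counted.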